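At the reactant end of the path, before any bond has started to change, stands the carbene `CO[C]Cc1ccncc1`. With its reacting atoms labelled, the whole step reads `C[O:7][C:1][CH2:8]c1ccncc1>>C[O:7]/[CH:1]=[CH:8]/c1ccncc1`. The step drawn here, read from left to right, is a 1,2-shift of hydrogen in a singlet carbene.

The carbene carbon is C1. As drawn, it has two neighbours, O7 and C8, and it carries no hydrogen. O7 belongs to a methoxy group: it links C1 to a methyl carbon, and none of the bonds of that methyl group changes in this step. C8 stands next to the carbene centre. It is a methylene carbon with four neighbours as drawn: C1, a carbon of a pyridine ring, H8 and another hydrogen that carries no label. The pyridine ring has six ring atoms, five carbons and one nitrogen. Its point of attachment is the ring carbon opposite the ring nitrogen, and no bond of the ring stands among those that change. Neither end of the path has a formal charge drawn on any atom.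

The atom that moves is H8. It sits on C8 in the reactant and on C1 in the product, and C1 and C8 are directly bonded. H8-C1 forms and H8-C8 breaks, so one bond forms and one bond breaks. C8-C1, drawn as a single bond in the carbene, rises to a double bond. O7-C1 is drawn as a single bond at both ends of the path. The product is the enol ether `C[O:7]/[CH:1]=[CH:8]/c1ccncc1`, an isomer of the carbene. In it, C1 has three neighbours: O7, C8 and the former H8. C8 also has three neighbours: C1, the ring carbon and the unnamed hydrogen. Each carbon of the new double bond therefore carries one hydrogen and one further group, the methoxy group on C1 and the pyridine ring on C8.

How far a bond has come means the share that it has made of its change in Wiberg bond order between the path's two ends; energies are electronic, at B3LYP-D3(BJ)/def2-SVP, in the gas phase, counted from the minimum at the reactant end of the path. 19.1 kcal/mol up to the saddle point, -55.9 kcal/mol from end to end of the path. At the saddle point H8-C1 measures 1.32 Å (bond order 0.45) and H8-C8 measures 1.33 Å (bond order 0.45). The 74 steps of its class, computed alike, have a median of 48% for how far the two forming and breaking bonds have come at the saddle point, and eight of ten lie between 38% and 52%; here it is 49% on the mean: this step lies inside that span. These steps split at their median reaction energy, -53.6 kcal/mol: the more downhill half has its saddle points at a median of 44%, the other half at 51%: in this class the bonds have come less far at the saddle points of the more downhill steps; this step is of the more downhill half. Over 116 classes computed alike the classes' saddle points lie at a median of 27% in the most downhill third of the classes, by their median reaction energies (-107.7 kcal/mol to -31.9 kcal/mol), of 40% in the middle third and of 51% in the third at the uphill end (-6.0 kcal/mol to +37.8 kcal/mol); this step's class, at -53.6 kcal/mol, stands in the first third; for related steps textbooks know this direction, the more downhill the earlier the saddle point, as the Hammond postulate. On a next step of this step's class allow for 10 points to either side of the class's median: eight of ten or more of its steps lie within that; less far the more downhill that next step is.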